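In `C[CH:8]=[N+:4]=[N-:9].CN(C)C(=O)[C:5]#[N:6]>>CN(C)C(=O)[C:5]1=[N:6][N:9]=[N:4][C@@H:8]1C`, the bonds to be made are C8-C5 and N9-N6, and those to be reduced in order are C8-N4 and C5-N6. As drawn, from left to right, this step is a 1,3-dipolar cycloaddition of a diazo compound to a nitrile. The diazo compound is diazoethane. Its C8 carries a methyl group and one hydrogen and is joined by a double bond to N4, the central nitrogen, which bears the formal positive charge. N4 is in turn double-bonded to the terminal N9, which bears the formal negative charge. The three atoms C8, N4 and N9 form an unbranched chain, with C8 and N9 at its ends. The nitrile has a triple bond between C5 and N6. C5 carries the carbonyl carbon of a dimethylamide group, whose nitrogen holds two methyl groups, and N6 bears no substituent. The two ends of the chain meet the two atoms of the cyano group: C8 bonds to C5, and N9 bonds to N6. No atom is lost from either molecule, so the product holds every atom of both. C8-N4 drops to a single bond. C5-N6 drops to a double bond. N4-N9 is drawn as a double bond on both sides of the arrow. The formal charges of the diazo unit are gone from the drawing of the product. What is new there is a neutral ring of five atoms, C5, N6, N9, N4 and C8. C8 now bears the methyl group, one hydrogen, N4 and C5, and is drawn as a stereocentre with one defined configuration. C5 keeps the amide carbonyl. Barriers from the separated molecules, in electronic energy, in the gas phase, on geometries optimised at B3LYP-D3(BJ)/def2-SVP. At B3LYP-D3(BJ)/def2-SVP this step's barrier is 7.0 kcal/mol, at ωB97M-V/def2-TZVP 10.5 kcal/mol: a move by +3.5 kcal/mol. In its class, 44 steps computed alike, the same change comes to +3.5 kcal/mol in the median and to between +2.9 kcal/mol and +6.3 kcal/mol in eight of ten: this step lies inside that span. What to allow for on a next step of this class computed alike: 2.8 kcal/mol around the barrier at B3LYP-D3(BJ)/def2-SVP with the class's median added, as in eight of ten or more of these steps. For this step the sum is 10.5 kcal/mol and the barrier at ωB97M-V/def2-TZVP 10.5 kcal/mol: 0.0 kcal/mol apart, within the allowance; taken as it is, the barrier at B3LYP-D3(BJ)/def2-SVP misses that at ωB97M-V/def2-TZVP by 3.5 kcal/mol; this step is itself among the 44 steps counted.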